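The forecaster thought at once of a cycloaddition in which the three-atom unit of one molecule would add across the ring double bond of the other. The reaction as drawn is `N#C[C:1]#[N+:6][O-:7].CO[C:5]1=[CH:2]CCC1=O>>CO[C@:5]12C(=O)CC[C@H:2]1[O:7][N:6]=[C:1]2C#N`. To name the two molecules: partner A is `N#C[C:1]#[N+:6][O-:7]`, which bears C1, N6 and O7, and partner B is `CO[C:5]1=[CH:2]CCC1=O`, which bears C2 and C5. In the drawn structures C1 carries a cyano group and is tied to N6, which carries O7. C5 carries the methoxy group and stands next to the ring carbonyl carbon, while C2 carries one hydrogen. C1-C5 forms and O7-C2 forms, and nothing is cut, so a new five-membered ring is fused onto the carbocycle.

On the barrier the forecaster reasoned that the cyano group would make its molecule electron poor and reactive, which should keep the climb low. It reasoned further that the enol ether character would make C2 the electron-rich end of the double bond, and it mistakenly thought that this pairing of ends would suit the two termini (an electron-rich C2 would match the electrophilic C1, not the nucleophilic O7 to which it bonds here). Against this, the forecaster argued that bonding at the fully substituted C5 would be costly and would take the methoxy and carbonyl groups out of conjugation with the double bond. The fused ring system was expected to be comfortable. The forecaster concluded that the cost of bringing two molecules into one would contribute much of the free energy barrier.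

On the geometry the forecaster expected the bond to C2 to be the further developed of the two, so that O7-C2 should be the shorter contact and C1-C5 the longer one. The forecaster judged that a strongly exergonic addition with long forming bonds and largely intact reactant pi systems should have its transition state on the early side.

Now to the calculation, beginning with the geometry of the saddle point. There the reacting atoms C1, N6, O7, C2 and C5 form a ring of five atoms, and the vibrational analysis has a single imaginary frequency of 378i cm-1. The carbon-carbon contact is found as C1-C5 at 2.30 Å at the transition state. On this distance, the forecast of 2.30 Å for C1-C5 was exactly right, which counts as a hit. The optimised structure has the carbon-oxygen contact as O7-C2 at 2.18 Å. The forecast of 2.15 Å for O7-C2 was 0.03 Å too short, which counts as a hit. For scale, the finished ring shows C1-C5 at 1.53 Å at the product end of the path and O7-C2 at 1.46 Å.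

How far have the bonds changed at this point? A word on the measure: by bond order is meant the Wiberg bond order in the IAO basis, at B3LYP-D3(BJ)/def2-SVP. Between the two new bonds, the bond order of C1-C5 at the transition state, 0.24, and that of O7-C2, 0.27, are about the same. Counted as progress, C1-C5 has made 26% of its change in bond order at the transition state, and O7-C2 has made 30% of its change in bond order. The bonds inside the two molecules appear as C1-N6 with a bond order of 1.95, C5-C2 with a bond order of 1.41 and N6-O7 with a bond order of 1.44. The same analysis yields a synchronicity of 0.92 at the transition state, and the path runs in one stage. Concerning the position of the saddle point along the path, the blind forecast that the transition state would be early holds: this is an early transition state.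

The energies remain, and their convention comes before them: energies are given in free energy (low modes after Grimme, 1 atm) at ωB97M-V/def2-TZVP//B3LYP-D3(BJ)/def2-SVP in the gas phase, unless something else is named, and a barrier is counted from the separated molecules. A look at the frontier orbitals shows that the gap from the HOMO of partner B to the LUMO of partner A at B3LYP-D3(BJ)/def2-SVP, 4.0 eV, is smaller than the gap from the HOMO of partner A to the LUMO of partner B at B3LYP-D3(BJ)/def2-SVP, 7.1 eV. Splitting the electronic barrier into its parts shows that the electronic distortion energy of partner A at B3LYP-D3(BJ)/def2-SVP in the gas phase, 24.9 kcal/mol, is larger than that of partner B, 6.0 kcal/mol. Set against these costs is an electronic interaction energy of -19.5 kcal/mol between the two distorted partners at the transition state at B3LYP-D3(BJ)/def2-SVP in the gas phase. The result of this splitting is a barrier in electronic energy above the separated molecules at B3LYP-D3(BJ)/def2-SVP in the gas phase that comes to 11.5 kcal/mol. For the whole step the computed balance is a reaction energy in free energy (low modes after Grimme, 1 atm) between the separate, relaxed molecules of the two sides at ωB97M-V/def2-TZVP//B3LYP-D3(BJ)/def2-SVP in the gas phase that comes to -26.8 kcal/mol. The climb to the saddle point comes out as a barrier in free energy (low modes after Grimme, 1 atm) above the separated molecules at ωB97M-V/def2-TZVP//B3LYP-D3(BJ)/def2-SVP in the gas phase that comes to 28.3 kcal/mol. Here the blind forecast of 22.0 kcal/mol for the barrier in free energy (low modes after Grimme, 1 atm) above the separated molecules at ωB97M-V/def2-TZVP//B3LYP-D3(BJ)/def2-SVP in the gas phase was 6.3 kcal/mol too low.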